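At the reactant end of the path stand two molecules: a triazine, `O=[N+]([O-])c1nccnn1`, and an alkyne, `C#Cc1cccc([N+](=O)[O-])c1`. The step as drawn, with the reacting atoms labelled, is `O=[N+]([O-])[c:9]1nc[cH:1][n:6][n:5]1.O=[N+]([O-])c1cccc([C:3]#[CH:2])c1>>O=[N+]([O-])c1cccc(-[c:3]2[c:9]([N+](=O)[O-])nc[cH:1][cH:2]2)c1.[N:6]#[N:5]`. The triazine is a six-membered ring of three nitrogen atoms and three carbon atoms. It carries a nitro group on C9, and its ring runs from C9 through N5 and N6 to C1. The alkyne carries a benzene ring at C3, and that benzene ring has a nitro group meta to the alkyne; C2 is the terminal carbon and bears hydrogen. Reading the labels across the arrow, C9 becomes bonded to C3 and C1 to C2, so two bonds form, C9-C3 and C1-C2. Two bonds break, C9-N5 and N6-C1. N5 and N6 leave the ring as dinitrogen, and what remains is a new six-membered ring with one nitrogen atom, the nitro group on C9 and the nitrophenyl ring on C3.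

The step drawn here, read from left to right, is a Diels-Alder reaction of a triazine or pyridazine with an alkyne in which dinitrogen leaves in the same kinetic step. From the saddle point the path followed at this level leads down to the aromatic ring and dinitrogen and passes the bicyclic adduct's geometry without stopping at a minimum.

Two matters are left open by the drawing: the place of the transition state on the path, and the sequence in which the bonds named above change. In what follows, energies are given in electronic energy at B3LYP-D3(BJ)/def2-SVP in the gas phase and a barrier is counted from the complex of the two partners, unless something else is named, and by bond order is meant the Wiberg bond order in the IAO basis.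

Where does the transition state lie? In the calculation, 15% of the stretch of the path in which the bonds change lies before the transition state. Judged by how far the bond changes have come at the transition state, 19% on average (under 40% early, over 60% late), the transition state is early; the per cent of the stretch says where it lies on the way, which is another measure. For the climb the calculation has a barrier that comes to 22.8 kcal/mol in electronic energy above the complex of the two partners at B3LYP-D3(BJ)/def2-SVP in the gas phase. Beside it stands a barrier that comes to 27.6 kcal/mol in electronic energy above the complex of the two partners at ωB97M-V/def2-TZVP//B3LYP-D3(BJ)/def2-SVP in the gas phase.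

The distances to read next are C1-C2 and C9-C3. The point at 15% of the stretch of the path in which the bonds change has an electronic energy at B3LYP-D3(BJ)/def2-SVP in the gas phase of 22.8 kcal/mol above the complex of the two partners, with 2.54 Å for C9-C3 (bond order 0.18), 1.97 Å for C1-C2 (0.46), 1.36 Å for C9-N5 (1.29), 1.39 Å for N6-C1 (1.21). Which of the two new bonds has come further at the transition state? At the transition state, C1-C2 is further along than C9-C3. And how does C9-C3 stand against C9-N5 there? C9-C3 and C9-N5 are about equally far along at the transition state.

Do the bonds change together or one after the other? Along the path C1-C2 changes before C9-C3, and along the path C9-N5 lags behind C9-C3. At what point of the stretch is each bond half changed? C1-C2 is half changed at 22% of the stretch of the path in which the bonds change, and C9-C3 is half changed at 40% of that stretch. Of the two bonds that break, N6-C1 is half changed at 67% of that stretch, and C9-N5 is half changed at 69% of that stretch. The path runs in two stages through a single transition state, with no minimum between them.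

The bonds to look at now are C9-N5 and N6-C1. The point at 99% of the stretch of the path in which the bonds change has an electronic energy at B3LYP-D3(BJ)/def2-SVP in the gas phase of 60.6 kcal/mol below the complex of the two partners, with 1.41 Å for C9-C3 (bond order 1.28), 1.41 Å for C1-C2 (1.38), 2.27 Å for C9-N5 (0.09), 2.36 Å for N6-C1 (0.08).

The path goes on beyond the point at 99% of that stretch: the energy there is still 35.6 kcal/mol above the minimum at the product end of the path. The step has a -96.2 kcal/mol reaction energy in electronic energy between the minima at the two ends of the path at B3LYP-D3(BJ)/def2-SVP in the gas phase.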